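`[H]/N=[C:9](\C)[C:4](=C)/[C:3](C)=[N:8]/N`

Four atoms carry the whole event: at the saddle point the reacting atoms C9, C4, C3 and N8 form a ring of four. What has to be known before any energy is worth asking for? To begin with, what the structures themselves say. The reactant is `[H]/N=[C:9](\C)[C:4](=C)/[C:3](C)=[N:8]/N`. In it C4 holds three things: a terminal methylene group, the imine carbon C9, and C3, which bears a methyl group and is doubly bonded to N8. N8 in turn carries an amino group. The product is `[H]/N=[C:9](\C)[N:8](N)[C:3](C)=[C:4]=C`. Reading one against the other, the imine carbon has left C4 and now stands on N8. So C4-C9 breaks and C9-N8 forms, a shift of the whole imidoyl unit from carbon to nitrogen across C3. What was the double bond C3-N8 drops to a single bond, and C3-C4 rises to a double bond, which leaves C4 doubly bonded on both sides.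

Where do the geometries come from? The saddle point and the minima on both sides of it were optimised at B3LYP-D3(BJ)/def2-SVP; the remaining levels are single points on those structures. A convention is needed before any energy is named: unless something else is named, an energy here is an electronic energy at B3LYP-D3(BJ)/def2-SVP in the gas phase, and a barrier is counted from the minimum at the reactant end of the path.

How far does the barrier depend on the level that evaluates it? That question splits into several. What does the dispersion term alone contribute? According to the calculation, at B3LYP-D3(BJ)/def2-SVP, in electronic energy, the D3(BJ) dispersion term moves the barrier, counted from the minimum at the reactant end of the path, by 0.3 kcal/mol, which counts as about the same. What happens on going to the next level in the series? Here in electronic energy in the gas phase, the change from B3LYP-D3(BJ)/def2-SVP to M06-2X/def2-TZVP//B3LYP-D3(BJ)/def2-SVP raises the barrier, counted from the minimum at the reactant end of the path, by 2.3 kcal/mol. And with the last level of the series? There, in electronic energy in the gas phase, the change from B3LYP-D3(BJ)/def2-SVP to ωB97M-V/def2-TZVP//B3LYP-D3(BJ)/def2-SVP raises the barrier, counted from the minimum at the reactant end of the path, by 1.7 kcal/mol.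

With the shifts known, how high is the climb itself at each level? For this migration, the barrier in electronic energy above the minimum at the reactant end of the path in the gas phase, always with the saddle point and the minima on both sides as optimised at B3LYP-D3(BJ)/def2-SVP, comes to 61.1 kcal/mol at B3LYP-D3(BJ)/def2-SVP, 60.8 kcal/mol at B3LYP/def2-SVP, 63.3 kcal/mol at M06-2X/def2-TZVP and 62.7 kcal/mol at ωB97M-V/def2-TZVP.

One question is still open: where does the product end of the path lie relative to the reactant end? At the geometry's own level the step has a reaction energy in electronic energy between the minima at the two ends of the path at B3LYP-D3(BJ)/def2-SVP in the gas phase that comes to 16.7 kcal/mol. With the dispersion term left out the result is a reaction energy in electronic energy between the minima at the two ends of the path at B3LYP/def2-SVP//B3LYP-D3(BJ)/def2-SVP in the gas phase that comes to 16.5 kcal/mol. The third level yields a reaction energy in electronic energy between the minima at the two ends of the path at M06-2X/def2-TZVP//B3LYP-D3(BJ)/def2-SVP in the gas phase that comes to 16.0 kcal/mol. The fourth returns a reaction energy in electronic energy between the minima at the two ends of the path at ωB97M-V/def2-TZVP//B3LYP-D3(BJ)/def2-SVP in the gas phase that comes to 17.2 kcal/mol.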